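To the forecaster the step offered only the drawn structures and the bonds that change, with no number of the calculation in view. The reaction as drawn is `c1(OC)c(c(OC)cc2cc(C(Nc3c(CCCl)c4cc(C)cnc4[c:2]([O:1][CH2:7][CH:4]=[CH2:3])[cH:9]3)=O)[nH]c21)OC>>c12c([nH]c(C(=O)NC3[C@@H:9]([C:2](=[O:1])c4c(cc(cn4)C)C=3CCCl)[CH2:3][CH:4]=[CH2:7])c1)c(OC)c(OC)c(c2)OC`. As drawn, the step is the Claisen rearrangement of an allyl aryl ether. In the reactant, O1 links the ring carbon C2 to C7 of the allyl group, and C9 is the neighbouring ring carbon that carries a hydrogen. In the product, C3 is bonded to C9, O1 is a carbonyl oxygen on C2, and C7 is the terminal methylene carbon of the allyl group. Between these two structures C3-C9 forms and C7-O1 breaks. O1-C2 and C4-C7 each rise to a double bond, while C2-C9 and C3-C4 each drop to a single bond.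

The forecaster reasoned that the main cost would be the partial loss of aromatic character in the carbocyclic ring. It argued that two features should lower the barrier slightly. The forecaster thought that C2-C9 should have relatively high double-bond character in a fused bicyclic arene, so dearomatising this ring should cost less than in a simple benzene. The neighbouring pyridine ring was thought to keep its aromatic character. The forecaster expected the amide nitrogen next to C9 to donate electron density into C9 and to make C9 more nucleophilic toward C3. That donation should also stabilise a polarised transition state. The electron-poor pyridine ring at C2 should have only a slight effect, and the chloroethyl group should be too remote to matter. From this balance the forecaster inferred a single figure for the barrier. The forecaster expected C7-O1 to be stretched clearly beyond its length in the reactant and C3-C9 to remain long in a loose, slightly dissociative transition state.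

Both energies and geometries stem from a neural network potential, OrbMol v2. The measure is gas-phase electronic energy, from the path's first minimum. The computation yields a barrier of 34.4 kcal/mol; the blind forecast of 34.5 kcal/mol for the barrier came out 0.1 kcal/mol too high. The overall energy balance of the step is a reaction energy of 1.0 kcal/mol, between the two end minima. The path was traced from a single initial conformer.

Now the bonds themselves. Wiberg bond orders stem from GFN2-xTB. The saddle point shows a bond order of 0.34 for C3-C9 in the transition state and a bond order of 0.37 for C7-O1. Within the ring and its oxygen, the same structure has a bond order of 1.26 for C2-C9 and a bond order of 1.43 for O1-C2. The allyl fragment has a bond order of 1.43 for C4-C7 and a bond order of 1.50 for C3-C4.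

For the forming bond, the product shows C3-C9 measuring 1.55 Å in the path's last minimum. The saddle point has C3-C9 of length 2.19 Å in the transition structure, and the forecast of 2.30 Å for C3-C9 lay 0.11 Å too long. On the oxygen side, the reactant shows C7-O1 of length 1.44 Å at the reactant end. The transition state then shows C7-O1 at 2.00 Å at the saddle; the guess of 2.13 Å for C7-O1 came out 0.13 Å too long. The potential approximates ωB97M-V in def2-TZVPD. A shift fitted to DFT on similar steps lowered the energy of the saddle point by three tenths of a kcal/mol.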